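The forecaster could see the two drawn structures, the labels on the reacting atoms and the bonds that change. It could see no energy, no length and no bond order from the calculation.

What do the structures show? The reactant `[CH2:1]=[CH:3]CC(N)(N)[C:8](O)([OH:4])[OH:9]` carries three hydroxyl groups on C8 and a terminal alkene, C3 and C1, further along the chain. In the product `[CH3:1][CH:3]([OH:4])CC(N)(N)[C:8](=[O:9])O` the hydroxyl oxygen O4 sits on C3 and the former H9 sits on C1. C1-H9 and C3-O4 form, while O9-H9 and C8-O4 break. C8-O9 rises to a double bond and C3-C1 drops to a single bond. The labelled reaction is `NC(N)(C[CH:3]=[CH2:1])[C:8](O)([OH:4])[OH:9]>>NC(N)(C[CH:3]([OH:4])[CH3:1])[C:8](O)=[O:9]`. The reacting atoms C1, C3, O4, C8, O9 and H9 close a ring of six atoms at the transition state.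

How high should the climb be? The forecaster reasoned that the alkene has no conjugating group to polarise it. It reasoned that O4 would have to leave one carbon while attacking another. The forecaster thought that an alkene carbon should be a poor place to receive H9 from oxygen. The two amino groups were thought to help positive character at C8 only weakly. A strong driving force was expected from turning the trihydroxy carbon into a carboxyl group, and the forecaster thought that this should take something off the climb.

Where should the hydrogen sit? The forecaster pictured the hydrogen transfer as roughly midway. It expected O9-H9 to be stretched and C1-H9 to be the longer of the two contacts.

What should the saddle point look like overall? The forecaster argued that the driving force would pull it toward the reactant side, and it argued that the reorganisation of the heavy atoms would push the other way.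

Now the energy. For what follows, the level is ωB97M-V/def2-TZVP//B3LYP-D3(BJ)/def2-SVP in the gas phase and the energies are given in electronic energy, unless something else is named; a barrier is counted from the minimum at the reactant end of the path. The optimised path has a barrier of 52.5 kcal/mol in electronic energy above the minimum at the reactant end of the path at ωB97M-V/def2-TZVP//B3LYP-D3(BJ)/def2-SVP in the gas phase. On that height, the blind forecast of 38.0 kcal/mol for the barrier in electronic energy above the minimum at the reactant end of the path at ωB97M-V/def2-TZVP//B3LYP-D3(BJ)/def2-SVP in the gas phase came out 14.5 kcal/mol too low.

Next the hydrogen between O9 and C1. The saddle-point geometry has C1-H9 measuring 1.26 Å at the transition state. The forecast of 1.45 Å for C1-H9 came out 0.19 Å too long. On the oxygen side the same structure shows O9-H9 measuring 1.40 Å. For this bond, the forecast of 1.20 Å for O9-H9 came out 0.20 Å too short.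

The two bonds at O4 come next, and the computed geometry has C3-O4 measuring 2.00 Å and C8-O4 measuring 1.55 Å.

How far have the bonds come? Here the bond orders are of Wiberg's kind, in the IAO basis and the charges are IAO charges, at B3LYP-D3(BJ)/def2-SVP. In the calculation, C1-H9 has covered 59% of the way to its product bond order at the transition state, and O9-H9 has covered 65% of the way to its product bond order. Among the heavy atoms, C3-O4 has covered 38% of the way to its product bond order, and C8-O4 has covered 28% of the way to its product bond order. On average the four forming and breaking bonds stand at 48% of their change in bond order. As to the place of the saddle point on the path, the blind forecast that the transition state would be central holds: the saddle point is central.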